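`CCOC(=O)c1ccc(-[c:6]2[n:8][s:2][c:4](=O)[o:1]2)cc1>>CCOC(=O)c1ccc([C:6]#[N+:8][S-:2])cc1.O=[C:4]=[O:1]`

`CC(C)(C)c1ccc(-[c:6]2[n:8][s:2][c:4](=O)[o:1]2)cc1>>CC(C)(C)c1ccc([C:6]#[N+:8][S-:2])cc1.O=[C:4]=[O:1]`

The two reactions drawn here belong to one class: read from left to right, each is a loss of carbon dioxide from a 1,3,4-oxathiazol-2-one to a nitrile sulfide.

The ethoxycarbonyl member and the tert-butyl member start from the same five-membered heterocycle, attached through one ring carbon to a benzene ring that has a second substituent. The heterocycle runs from C6 through N8, S2, C4 and O1 back to C6; C6 bears the benzene ring, and C4 bears a carbonyl oxygen outside the ring. Two bonds break in each reaction, C6-O1 and S2-C4, and the drawing shows no new bond between atoms that were apart. The heterocycle thus opens into two molecules. One product is carbon dioxide, made up of C4, O1 and the carbonyl oxygen, with C4-O1 drawn as a double bond. The other is the nitrile sulfide, in which C6 is drawn triply bonded to N8, N8 remains joined to S2, and the formal charges are positive on N8 and negative on S2.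

One group differs between the two reactions. It stands on the benzene ring, para to the carbon that bears C6: an ethoxycarbonyl group, an ester attached through its carbonyl carbon, in the ethoxycarbonyl member, and a tert-butyl group, attached through its quaternary carbon, in the tert-butyl member. This group stands neither on an atom that loses a bond nor next to one, since the benzene ring lies between it and C6, and it remains in place on the nitrile sulfide.

Every barrier below is an electronic energy in the gas phase; a barrier means, for both members, the height above the reactant at its lowest located minimum; no lower barrier is named where the two lie within 1.0 kcal/mol; no structure is optimised anew for either level: the geometries are those of B3LYP-D3(BJ)/def2-SVP.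

At M06-2X/def2-TZVP one finds a barrier of 41.1 kcal/mol for the ethoxycarbonyl member and of 39.9 kcal/mol for the tert-butyl member; between the two lies a gap of 1.2 kcal/mol, the tert-butyl member being the lower.

At ωB97M-V/def2-TZVP, the ethoxycarbonyl member has a barrier of 42.2 kcal/mol and the tert-butyl member one of 41.0 kcal/mol: the two lie 1.2 kcal/mol apart, and the tert-butyl member has the lower barrier.

With the change of level the ethoxycarbonyl member's barrier moves by +1.1 kcal/mol and the tert-butyl member's by +1.1 kcal/mol: taken as the tert-butyl member's barrier less the ethoxycarbonyl member's, the gap is -1.2 kcal/mol before the change and after, no move to the tenth.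

Across 189 counted pairs of 157 reactions in this class, the same change of level moves a barrier by 1.1 kcal/mol in the median and a pair's gap by 0.1 kcal/mol, sizes without sign; eight of ten gaps move by 0.3 kcal/mol or less; among the 97 pairs with a called gap at M06-2X/def2-TZVP the order is the same at ωB97M-V/def2-TZVP for 96, the other way round for none and too close to call for 1; this pair is one of those counted.

Should a further pair of this class come up, the estimate of the gap at ωB97M-V/def2-TZVP is the gap at M06-2X/def2-TZVP, to within 0.3 kcal/mol in eight cases of ten; the barriers themselves move at least twice as far: 1.1 kcal/mol in the median against 0.1 kcal/mol; these numbers leave aside how near either level comes to the truth.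

The gap of this pair moves by 0.0 kcal/mol, which lies within the 0.3 kcal/mol of eight in ten; the order of the two holds, with the tert-butyl member the lower at M06-2X/def2-TZVP as at ωB97M-V/def2-TZVP.

How often such an estimate holds was counted on some computed cases of the class; for further cases it may hold less often.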